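`C/[C:3](=[N:9]\C1CC1)[N-:8][N+:6]#[C:5]c1cccc(F)c1`

The bond that has to be made is C5-N9, and none is drawn as broken: `C/[C:3](=[N:9]\C1CC1)[N-:8][N+:6]#[C:5]c1cccc(F)c1>>C[c:3]1[n:9](C2CC2)[c:5](-c2cccc(F)c2)[n:6][n:8]1`. In the open chain, C3 carries the methyl group and is joined to N8 and N9, and N9 carries the cyclopropyl group. N8 bears a negative formal charge and is joined to N6, which bears a positive one, and N6 is triply bonded to C5, which carries the fluorinated aryl ring. As the drawings stand, C3-N9 drops to a single bond, N8-C3 rises to a double bond and the triple bond C5-N6 drops to a double bond. The product `Cc1nnc(-c2cccc(F)c2)n1C1CC1` has a five-membered ring.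

The step drawn here, read from left to right, is a ring closure of an N-imidoyl nitrile imine to a 4H-1,2,4-triazole.

How high is the barrier to this closure? How far does that figure move with the kind of energy, with the level of theory and with a solvent model?

For a working figure, unless the sentence names something else, read every energy as electronic energy at ωB97M-V/def2-TZVP on geometries from B3LYP-D3(BJ)/def2-SVP in the gas phase and every barrier as measured from the reactant at its lowest located minimum. The closure has to pass a 4.2 kcal/mol barrier above the reactant at its lowest located minimum, in electronic energy at ωB97M-V/def2-TZVP//B3LYP-D3(BJ)/def2-SVP in the gas phase.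

Now the kinds of energy, one at a time. With zero-point energy included, the step has a 3.9 kcal/mol barrier above the reactant at its lowest located minimum, in electronic energy with zero-point energy at ωB97M-V/def2-TZVP//B3LYP-D3(BJ)/def2-SVP in the gas phase. Enthalpy comes next, with a 3.3 kcal/mol barrier above the reactant at its lowest located minimum, in enthalpy at ωB97M-V/def2-TZVP//B3LYP-D3(BJ)/def2-SVP in the gas phase. Free energy gives the closure a 5.1 kcal/mol barrier above the reactant at its lowest located minimum, in free energy (harmonic, 1 atm) at ωB97M-V/def2-TZVP//B3LYP-D3(BJ)/def2-SVP in the gas phase.

The treatment of low modes after Grimme places each vibration's entropy between that of a harmonic oscillator and that of a free rotor, the softer the vibration the closer to the rotor, and it keeps zero-point energy and enthalpy harmonic.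

That treatment gives the step a 4.6 kcal/mol barrier above the reactant at its lowest located minimum, in free energy (low modes after Grimme, 1 atm) at ωB97M-V/def2-TZVP//B3LYP-D3(BJ)/def2-SVP in the gas phase. The standard state is the remaining switch, and the harmonic route then shows a 5.1 kcal/mol barrier above the reactant at its lowest located minimum, in free energy (harmonic, 1 M) at ωB97M-V/def2-TZVP//B3LYP-D3(BJ)/def2-SVP in the gas phase.

What do other levels of theory make of the same structures? Level after level on the same structures (the saddle point and the minima on both sides, from B3LYP-D3(BJ)/def2-SVP), the barrier in electronic energy above the reactant at its lowest located minimum in the gas phase reads 4.9 kcal/mol at B3LYP-D3(BJ)/def2-SVP, 6.1 kcal/mol at B3LYP/6-31G(d), 5.1 kcal/mol at PBE0-D3(BJ)/def2-TZVP, 5.1 kcal/mol at ωB97X-D/def2-SVP and 4.2 kcal/mol at ωB97M-V/def2-TZVP. One of them can be set against the level that made the geometries. With B3LYP-D3(BJ)/def2-SVP as the reference, B3LYP/6-31G(d)//B3LYP-D3(BJ)/def2-SVP gives a barrier, counted from the reactant at its lowest located minimum, that is 1.2 kcal/mol higher, in electronic energy in the gas phase.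

Solvent comes in last, through a continuum treatment of each of two liquids. For the first liquid, going from the gas phase to the SMD (solvation model based on density) continuum model of acetonitrile at B3LYP-D3(BJ)/def2-SVP, in electronic energy, moves the barrier, counted from the reactant at its lowest located minimum, by 0.5 kcal/mol: the two values count as about the same. For the second, going from the gas phase to the SMD (solvation model based on density) continuum model of toluene at B3LYP-D3(BJ)/def2-SVP, in electronic energy, moves the barrier, counted from the reactant at its lowest located minimum, by 0.7 kcal/mol: the two values count as about the same.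

Where does the step lead? The closure ends with a -57.1 kcal/mol reaction energy between the minima at the two ends of the path, in electronic energy at ωB97M-V/def2-TZVP//B3LYP-D3(BJ)/def2-SVP in the gas phase. The same closure shows a -47.2 kcal/mol reaction energy between the minima at the two ends of the path, in electronic energy at B3LYP-D3(BJ)/def2-SVP in the gas phase.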